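Take `c1ccc(C[NH2+:6][BH3-:7])cc1.C[N:5]=[CH2:8]>>c1ccc(C[NH:6][BH2:7])cc1.C[NH:5][CH3:8]`: which bonds have to be made and which broken? H6-N6 breaks and H6-N5 forms; B7-H7 breaks and H7-C8 forms. As drawn, from left to right, this step is a transfer of two hydrogens from an amine borane to an imine. Look at the amine borane, `[BH3-:7][NH2+:6]Cc1ccccc1`, from its reacting atoms. N6 bears a benzyl group, B7 and two hydrogens, one of them H6. B7 bears three hydrogens, one of them H7. As drawn, N6 carries a formal positive charge and B7 a formal negative charge. And the imine, `[CH2:8]=[N:5]C`? N5 bears a methyl group and is doubly bonded to C8, a methylene end. C8-N5 drops to a single bond. What is new on the right-hand side? In `C[NH:5][CH3:8]`, N5 now bears the former H6 and C8 has become a second methyl group with the former H7 as its third hydrogen. In `[BH2:7][NH:6]Cc1ccccc1`, N6 now bears one hydrogen, B7 now bears two, and neither atom carries a formal charge.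

Counted from the separated molecules: electronic energies, gas phase, geometries from B3LYP-D3(BJ)/def2-SVP throughout. This step's barrier is 5.3 kcal/mol at B3LYP-D3(BJ)/def2-SVP and 14.0 kcal/mol at ωB97M-V/def2-TZVP: it moves by +8.7 kcal/mol. The median move among 122 steps of its class computed alike is +7.8 kcal/mol; between +6.9 kcal/mol and +8.8 kcal/mol fall eight of ten moves: this step lies inside that span. The barrier at ωB97M-V/def2-TZVP of a next step computed alike is estimated by its barrier at B3LYP-D3(BJ)/def2-SVP with the class's median added, give or take 1.0 kcal/mol: in eight of ten cases or more a counted step stayed within the allowance. By themselves this step's two barriers differ by 8.7 kcal/mol; the sum comes to 13.1 kcal/mol with the median, 0.9 kcal/mol away: within the allowance. This step is itself among the 122 steps counted.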